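`C#[C:2][C:4](=O)[N:8](C)[C:1](=O)O`

Let us begin with what the drawing gives us. In the middle sits N8, and it carries three groups: a methyl group and two carbonyl carbons, C4 and C1. C4 bears the ethynyl group through its inner carbon, C2. C1 bears a hydroxyl group. The step on the board is `C#[C:2][C:4](=O)[N:8](C)[C:1](=O)O>>C[N:8]=[C:4]=O.C#[C:2][C:1](=O)O`. Reading left to right, we count one molecule going to two. On the right stand `C[N:8]=[C:4]=O`, which keeps N8 and C4, and `C#[C:2][C:1](=O)O`, which keeps C2 and C1. So C2 has to change partners: C1-C2 forms and C4-C2 breaks. N8-C1 breaks as well, and N8-C4 rises to a double bond. At the transition state the reacting atoms form a ring of four atoms: C2, C4, N8 and C1.

What would one make of this with no calculation at hand? The forecaster reasoned that a four-centre shift would be costly in itself. It argued that two features would lower that cost. The alkyne carbon was thought to bridge two centres easily and to lean on the electrophilic C1. The forecaster expected the nitrogen lone pair to push into C4 and to build the carbon-nitrogen double bond of the isocyanate. The barrier should lie above a simple rotation and below a four-centre shift with no help from heteroatoms. The forecaster expected C1-C2 to form before C4-C2 broke, because attack of the alkyne carbon on C1 should be the easier motion. It expected N8-C1 to break only once the new tetrahedral C1 had relaxed. The path should then run in two stages through one saddle. The transition state should stand central.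

Now let us walk the path from the reactant end and read the atoms at each stop. We draw a horizontal line on the board for the stretch in which the bonds change, and we mark the stops on it. One convention comes first: energies are given in electronic energy at B3LYP-D3(BJ)/def2-SVP in the gas phase, unless something else is named, and a barrier is counted from the minimum at the reactant end of the path. And for the bonds, by bond order is meant the Wiberg bond order in the IAO basis, by charge the IAO charge. Let us keep our eyes on three bonds: C1-C2, C4-C2 and N8-C1. 4% into the stretch of the path in which the bonds change, the electronic energy at B3LYP-D3(BJ)/def2-SVP in the gas phase stands at 18.8 kcal/mol above the minimum at the reactant end of the path; C1-C2 is 2.33 Å long (bond order 0.04), C4-C2 is 1.48 Å long (0.98), N8-C1 is 1.46 Å long (0.91).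

Next comes the saddle point. Where does it sit on our line? The transition state comes at 57% of the stretch of the path in which the bonds change. We now read the same three bonds at the top. 57% into the stretch of the path in which the bonds change, the electronic energy at B3LYP-D3(BJ)/def2-SVP in the gas phase stands at 73.7 kcal/mol above the minimum at the reactant end of the path; C1-C2 is 1.68 Å long (bond order 0.67), C4-C2 is 2.01 Å long (0.32), N8-C1 is 1.70 Å long (0.55).

The height goes on the board beside this geometry. The climb comes out as a barrier of 73.7 kcal/mol in electronic energy above the minimum at the reactant end of the path at B3LYP-D3(BJ)/def2-SVP in the gas phase. Beside it stands a barrier of 74.7 kcal/mol in electronic energy above the minimum at the reactant end of the path at ωB97M-V/def2-TZVP//B3LYP-D3(BJ)/def2-SVP in the gas phase. On the height: the blind forecast of 42.0 kcal/mol for the barrier in electronic energy above the minimum at the reactant end of the path at B3LYP-D3(BJ)/def2-SVP in the gas phase was 31.7 kcal/mol too low. The blind forecast that the transition state would be central does not hold: judged by how far the bond changes have come, the transition state is late.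

The two bonds at C2 come next. How do C1-C2 and C4-C2 stand against each other along the way? C1-C2 is half changed at 47% of the stretch of the path in which the bonds change, and C4-C2 is half changed at 47% of that stretch. At the transition state, C4-C2 and C1-C2 are about equally far along. As for the sequence, the blind forecast that C1-C2 would change before C4-C2 along the path does not hold: along the path C1-C2 and C4-C2 change together.

We write the third bond, N8-C1, beside them. N8-C1 is half changed at 60% of the stretch of the path in which the bonds change. C1-C2 is further along than N8-C1 at the transition state, and at the transition state, N8-C1 is less advanced than C4-C2. Regarding the profile as a whole, the blind forecast that the path would run in two stages does not hold: the path has a single stage.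

Then we go on past the saddle point, towards the right-hand side of the board, and read the same three bonds once more. 99% into the stretch of the path in which the bonds change, the electronic energy at B3LYP-D3(BJ)/def2-SVP in the gas phase stands at 37.1 kcal/mol above the minimum at the reactant end of the path; C1-C2 is 1.48 Å long (bond order 0.98), C4-C2 is 2.54 Å long (0.02), N8-C1 is 2.14 Å long (0.11). The point at 99% of that stretch is not the path's end: its energy stands 22.4 kcal/mol above the minimum at the product end of the path. The calculation closes with a reaction energy in electronic energy between the minima at the two ends of the path at B3LYP-D3(BJ)/def2-SVP in the gas phase that comes to 14.7 kcal/mol.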